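Question: for the ring-forming addition `C=CC[N+:9](=[CH2:2])[O-:5].C/[CH:8]=[CH:6]/C=O>>C=CC[N:9]1[CH2:2][C@H:6](C=O)[C@@H:8](C)[O:5]1`, what would a forecaster who sees only the structures say about the barrier, the two new bond lengths and the position of the transition state, and what does the calculation say on each point?

The forecaster could see the two drawn molecules, the product, the list of bonds that change, and the method and medium to be used. It could see no energy, no length and no bond order. To fix the names: partner A is `C=CC[N+:9](=[CH2:2])[O-:5]`, which bears C2, O5 and N9, and partner B is `C/[CH:8]=[CH:6]/C=O`, which bears C6 and C8. As drawn, C2 is a methylene carbon doubly bonded to N9, and N9 also bears O5 and an allyl group. In the other molecule C8 bears a methyl group and C6 bears the aldehyde group. The bonds C2-C6 and O5-C8 form, and a five-membered ring of C2, C6, C8, O5 and N9 results. The double bonds C2-N9 and C6-C8 each drop to a single bond.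

The forecaster reasoned that partner A would be the donor of the pair, and it thought that the filled frontier orbital would weigh on O5. It reasoned that the conjugated aldehyde group should make partner B the acceptor, with C8 expected to be the site that suits O5 and C6 the site that suits C2. The forecaster argued that the methyl group on C8 should get in the way of O5, so that O5-C8 would be the longer of the two forming bonds at the saddle point. The unsubstituted C2 was expected to reach C6 with ease, so that C2-C6 would be somewhat shorter. For the energy, the forecaster judged that a good pairing of donor and acceptor should keep the climb from the complex in the range that it thought usual for pairs of this kind. The forecaster pictured the reorganisation of the electrons as about midway at the saddle point, so the transition state should lie near the middle of the path.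

Now the calculation, geometry at the start. The reacting atoms form a ring of five atoms at an endo saddle point, which has the aldehyde carbonyl group s-cis to the C6-C8 double bond and has a single imaginary frequency of 386i cm-1. The optimised structure has C2-C6 at 2.27 Å at the transition state. The forecast of 2.20 Å for C2-C6 was 0.07 Å too short, which counts as a hit. The other new contact is found with O5-C8 at 1.89 Å. On this length, the forecast of 2.28 Å for O5-C8 was 0.39 Å too long. At the far end of the path the ring shows C2-C6 at 1.57 Å at the product end of the path and O5-C8 at 1.45 Å.

The energies need a convention: the level is ωB97M-V/def2-TZVP//B3LYP-D3(BJ)/def2-SVP in the gas phase and the energies are given in electronic energy, unless something else is named; a barrier is counted from the complex of the two partners. Counted from the free molecules, the saddle point comes with a barrier of -1.3 kcal/mol in electronic energy above the separated molecules at B3LYP-D3(BJ)/def2-SVP in the gas phase. The split of that number is as follows: the 14.5 kcal/mol of electronic energy to distort partner A, the 13.3 kcal/mol of electronic energy to distort partner B and the electronic interaction energy of -29.1 kcal/mol between them add up to the barrier of -1.3 kcal/mol in electronic energy above the separated molecules at B3LYP-D3(BJ)/def2-SVP in the gas phase. The ring closure as a whole comes with a -25.7 kcal/mol reaction energy in electronic energy between the minima at the two ends of the path at ωB97M-V/def2-TZVP//B3LYP-D3(BJ)/def2-SVP in the gas phase. The climb that the question asks for comes out as a barrier of 11.1 kcal/mol in electronic energy above the complex of the two partners at ωB97M-V/def2-TZVP//B3LYP-D3(BJ)/def2-SVP in the gas phase. The blind forecast of 13.5 kcal/mol for the barrier in electronic energy above the complex of the two partners at ωB97M-V/def2-TZVP//B3LYP-D3(BJ)/def2-SVP in the gas phase was 2.4 kcal/mol too high.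

What remains is where on the path the saddle point stands. A word on the terms: by bond order is meant the Wiberg bond order in the IAO basis, by charge the IAO charge, at B3LYP-D3(BJ)/def2-SVP. For the carbon-carbon contact, C2-C6 stands at 33% of its change in bond order at the transition state. For the oxygen-carbon contact, O5-C8 stands at 50% of its change in bond order. Over both, on average the two forming bonds stand at 42% of their change in bond order. As to the position, the blind forecast that the transition state would be central holds: the transition state is central.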